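`C/[CH:2]=[CH:6]/O.[H]/N=[CH:5]/[NH2:3]`

The bonds of this step change in a ring of six atoms at the saddle point, made up of C2, C6, H3, N3, C5 and H5, and the reaction as drawn is `C/[CH:2]=[CH:6]/O.[H]/N=[CH:5]/[NH2:3]>>C[CH2:2][CH2:6]O.N=[C:5]=[NH:3]`. This step is classed by the bonds that change in it: two carbon-hydrogen bonds form, a carbon-hydrogen bond breaks, a hydrogen-nitrogen bond breaks, a carbon-nitrogen single bond becomes a double bond and a carbon-carbon double bond becomes a single bond; the other members are steps that start from two molecules, taken from a public data set and computed anew, that share this pattern. In the steps of one class the same bonds change and the same ones share an atom; the members have at most 10 non-hydrogen atoms. One partner is an enol with three carbons. Its double bond joins C2 and C6; C2 carries a methyl group and one hydrogen, and C6 carries a hydroxyl group and one hydrogen. The other partner is formamidine, with one carbon between two nitrogens. That carbon, C5, carries H5, is double-bonded to an imine nitrogen that has its own hydrogen, and is single-bonded to N3. N3 is an amino nitrogen with two hydrogens, and H3 is one of them. In this step C5-H5 breaks and C2-H5 forms. N3-H3 breaks and C6-H3 forms. N3-C5 rises to a double bond, and C6-C2 drops to a single bond. The enol has become propanol: C2 now bears the methyl group and two hydrogens, and C6 bears the hydroxyl group and two hydrogens. The formamidine has become carbodiimide: C5 bears no hydrogen and stands between two double bonds, and N3 bears one hydrogen. One level throughout, B3LYP-D3(BJ)/def2-SVP, geometries and harmonic frequencies included; 298.15 K, ideal gases at 1 atm each; in this class two molecules meet at the saddle point; each barrier is taken from the separated molecules. To reach a free energy of activation the electronic barrier is corrected for zero-point energy, for thermal enthalpy and, through minus the temperature times its change, for entropy. A correction of +7.5 kcal/mol leads from this step's barrier of 52.3 kcal/mol in electronic energy to 59.8 kcal/mol in free energy. +12.4 kcal/mol is the entropy term by itself: where two molecules moved and turned freely, one unit does so at the saddle point, and the rest has become vibration. +8.4 kcal/mol is the median correction over 51 of the class's steps, and +7.5 kcal/mol to +9.2 kcal/mol holds four in five of them; the step told here lies at the lower end of that range. With 8.4 kcal/mol added, the electronic barrier met the barrier in free energy within 0.9 kcal/mol in at least four of five counted steps; the same serves for a further step of the class. Applied here the rule yields 60.7 kcal/mol, the calculation 59.8 kcal/mol; that leaves 0.9 kcal/mol, which is inside the margin.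

How often such an estimate holds was counted on some computed cases of the class; for further cases it may hold less often.

With the geometries unchanged, a better level, ωB97M-V/def2-TZVP, gives this step an electronic barrier of 62.4 kcal/mol.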